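Two paths, one pair of starting molecules. The diene is `FC(F)(F)[C:6]([CH:2]=[CH2:1])=[CH2:3]` and the alkyne is `C[C:7]#[C:5]C#N`. I read the diene atom by atom. C1 and C3 are its two methylene ends, C2 carries one hydrogen, and C6 carries the trifluoromethyl group. Now the alkyne. C7 carries the methyl group and C5 carries the cyano group. Each diene end has to bond to one alkyne carbon, and there are two ways to pair them. That is the fork: the same atoms, a different pairing.

The meta path is drawn as `FC(F)(F)[C:6]([CH:2]=[CH2:1])=[CH2:3].C[C:7]#[C:5]C#N>>C[C:7]1=[C:5](C#N)[CH2:3][C:6](C(F)(F)F)=[CH:2][CH2:1]1`. Here C1-C7 forms and C3-C5 forms. I walk round the new ring of six atoms: C5, C3, C6, C2, C1, C7. One atom, C3, stands between the cyano carbon and the trifluoromethyl carbon. The para path is drawn as `FC(F)(F)[C:6]([CH:2]=[CH2:1])=[CH2:3].C[C:7]#[C:5]C#N>>C[C:7]1=[C:5](C#N)[CH2:1][CH:2]=[C:6](C(F)(F)F)[CH2:3]1`. Here C1-C5 forms and C3-C7 forms. This walk goes C5, C1, C2, C6, C3, C7. Now C1 and C2 stand between those two carbons on one side, and C3 and C7 on the other. In both products C2-C6 rises to a double bond, while C1-C2 and C6-C3 drop to single bonds. The alkyne ends with a double bond between C5 and C7.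

I have three things to settle. How far has each new bond come at the transition state? How high is each barrier above the separated molecules? Does the choice of pairing separate the two barriers?

I take the bonds now. To judge how far each one has come I need a measure: bond orders are Wiberg bond orders in the IAO basis, at B3LYP-D3(BJ)/def2-SVP. On each path the reacting atoms form a ring of six atoms at the transition state. I start with the meta path. Its saddle point has lengths of 2.22 Å for C1-C7 and 2.38 Å for C3-C5 at the meta transition state. Then the progress of the same two bonds: C1-C7 has made 31% of its change in bond order, and C3-C5 has made 24% of its change in bond order. I note those and turn to the para path. Its saddle point has lengths of 2.47 Å for C1-C5 and 2.16 Å for C3-C7 at the para transition state. Again I ask about progress: C1-C5 has made 22% of its change in bond order, and C3-C7 has made 34% of its change in bond order.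

Now I need heights, and a convention for them: unless something else is named, an energy here is an electronic energy at ωB97M-V/def2-TZVP on geometries from B3LYP-D3(BJ)/def2-SVP in the gas phase and a barrier is counted from the separated molecules. Both paths start from the same zero, the two separate molecules. I set the two barriers side by side. The barrier in electronic energy above the separated molecules at ωB97M-V/def2-TZVP//B3LYP-D3(BJ)/def2-SVP in the gas phase on the para path, 21.7 kcal/mol, and that on the meta path, 21.7 kcal/mol, are about the same. I want the gap as a number. The barrier in electronic energy above the separated molecules at ωB97M-V/def2-TZVP//B3LYP-D3(BJ)/def2-SVP in the gas phase of the meta path and that of the para path lie 0.0 kcal/mol apart, which counts as about the same. That gives me the verdict on the fork. The para path and the meta path lie too close to name a winner.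

What do the two saddle points look like next to each other? I take the pair of new bonds on each path in turn. On the meta path, C3-C5 at the meta transition state, 2.38 Å, is longer than C1-C7, 2.22 Å. On the para path, C3-C7 at the para transition state, 2.16 Å, is shorter than C1-C5, 2.47 Å. Where do the saddle points stand along their paths? The transition state is early in both paths. What about the other end of each path, the two products? The reaction energy in electronic energy between the separate, relaxed molecules of the two sides at ωB97M-V/def2-TZVP//B3LYP-D3(BJ)/def2-SVP in the gas phase on the para path, -67.1 kcal/mol, and that on the meta path, -66.7 kcal/mol, are about the same. One pair of barriers remains to read. The barrier in electronic energy above the separated molecules at B3LYP-D3(BJ)/def2-SVP in the gas phase on the meta path, 16.9 kcal/mol, is higher than that on the para path, 15.8 kcal/mol.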